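You ask how high the barrier of this step is, and which number we mean when we say "the barrier".

Start with the structures: `C[C:4](=O)[O:3]/[C:1](C)=[N:6]/C1OCCO1>>C[C:4](=O)[N:6](C1OCCO1)[C:1](C)=[O:3]`. C4 carries a methyl group and a doubly bonded oxygen, and it is tied to O3. O3 sits on C1, which also carries a methyl group and a double bond to N6. N6 bears a ring carbon. That ring is five-membered and holds two oxygen atoms. Comparing the two sides, N6-C4 forms and O3-C4 breaks, while C1-O3 rises to a double bond and C1-N6 drops to a single bond.

As drawn, from left to right, this step is a Mumm rearrangement.

From the structures alone, one would expect a cyclic transition state holding N6, C1, O3 and C4. The forecaster reasoned that the planar C1 would force a poor angle of attack at C4. It thought that the ring on N6 would slightly blunt the nucleophilicity of N6. The forecaster reasoned that both effects would add to the barrier. For the whole step, it expected the amide-type carbon-nitrogen bond and the strong carbonyl to make the product clearly more stable, even with two acyl groups competing for the lone pair on N6. A downhill reaction should result.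

Now the number itself, and first its convention: unless something else is named, an energy here is an electronic energy at ωB97M-V/def2-TZVP on geometries from B3LYP-D3(BJ)/def2-SVP in the gas phase, and a barrier is counted from the reactant at its lowest located minimum. The calculation gives an 18.3 kcal/mol barrier in electronic energy above the reactant at its lowest located minimum at ωB97M-V/def2-TZVP//B3LYP-D3(BJ)/def2-SVP in the gas phase. The blind forecast of 28.0 kcal/mol for the barrier in electronic energy above the reactant at its lowest located minimum at ωB97M-V/def2-TZVP//B3LYP-D3(BJ)/def2-SVP in the gas phase came out 9.7 kcal/mol too high.

That is the bare electronic energy. Zero-point energy is the vibrational energy that a molecule keeps even in its lowest state. With that term included, the step has a 17.7 kcal/mol barrier in electronic energy with zero-point energy above the reactant at its lowest located minimum at ωB97M-V/def2-TZVP//B3LYP-D3(BJ)/def2-SVP in the gas phase. Enthalpy comes next, with a 17.3 kcal/mol barrier in enthalpy above the reactant at its lowest located minimum at ωB97M-V/def2-TZVP//B3LYP-D3(BJ)/def2-SVP in the gas phase. The harmonic treatment then brings a 19.7 kcal/mol barrier in free energy (harmonic, 1 atm) above the reactant at its lowest located minimum at ωB97M-V/def2-TZVP//B3LYP-D3(BJ)/def2-SVP in the gas phase. Treating the low modes after Grimme gives an 18.6 kcal/mol barrier in free energy (low modes after Grimme, 1 atm) above the reactant at its lowest located minimum at ωB97M-V/def2-TZVP//B3LYP-D3(BJ)/def2-SVP in the gas phase. The standard state is the remaining setting. There the harmonic treatment has a 19.7 kcal/mol barrier in free energy (harmonic, 1 M) above the reactant at its lowest located minimum at ωB97M-V/def2-TZVP//B3LYP-D3(BJ)/def2-SVP in the gas phase, and the Grimme treatment has an 18.6 kcal/mol barrier in free energy (low modes after Grimme, 1 M) above the reactant at its lowest located minimum at ωB97M-V/def2-TZVP//B3LYP-D3(BJ)/def2-SVP in the gas phase.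

From where is the barrier counted? The minimum at the reactant end of the path offers a starting point of its own. Counted from there, the step has a 17.0 kcal/mol barrier in electronic energy above the minimum at the reactant end of the path at ωB97M-V/def2-TZVP//B3LYP-D3(BJ)/def2-SVP in the gas phase.

Where does the step lead? The path ends with a reaction energy in electronic energy between the minima at the two ends of the path at ωB97M-V/def2-TZVP//B3LYP-D3(BJ)/def2-SVP in the gas phase that comes to -13.6 kcal/mol. The same minima show a reaction energy in electronic energy between the minima at the two ends of the path at B3LYP-D3(BJ)/def2-SVP in the gas phase that comes to -16.3 kcal/mol. We also have a reaction energy in electronic energy between the separate, relaxed molecules of the two sides at ωB97M-V/def2-TZVP//B3LYP-D3(BJ)/def2-SVP in the gas phase that comes to -12.3 kcal/mol. The blind forecast of -14.0 kcal/mol for the reaction energy in electronic energy between the separate, relaxed molecules of the two sides at ωB97M-V/def2-TZVP//B3LYP-D3(BJ)/def2-SVP in the gas phase came out 1.7 kcal/mol too low, which counts as a hit.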